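`Fc1cccc([CH2:4][OH:7])c1.COC[N:6]=[CH2:8]`

A fluorinated phenyl ring sits on the reacting carbon C4 and a methoxymethyl group on the reacting nitrogen N6 in the step `Fc1cccc([CH2:4][OH:7])c1.COC[N:6]=[CH2:8]>>Fc1cccc([CH:4]=[O:7])c1.COC[NH:6][CH3:8]`. As drawn, from left to right, this step is an uncatalysed transfer of two hydrogens from an alcohol to an imine. On the left stands `[OH:7][CH2:4]c1cccc(F)c1`, a benzyl alcohol whose ring bears fluorine meta to C4. C4 carries the ring, the oxygen O7 and two hydrogens, of which H4 is the one that reacts, and O7 carries H7. The partner, `[CH2:8]=[N:6]COC`, is an imine: N6 is double-bonded to the methylene carbon C8 and singly bonded to the methoxymethyl carbon, and it holds no hydrogen. On the right stand `[O:7]=[CH:4]c1cccc(F)c1`, an aromatic aldehyde, and `[CH3:8][NH:6]COC`, an amine. In the aldehyde, C4 bears the ring, one hydrogen and O7. In the amine, N6 bears the former H7, the methoxymethyl group and a methyl group whose carbon is C8. H7 passes from O7 to N6: O7-H7 breaks and H7-N6 forms. H4 passes from C4 to C8: H4-C4 breaks and H4-C8 forms. C4-O7 rises to a double bond, and C8-N6 drops to a single bond. A reaction energy is the difference between the separate, relaxed molecules of the two sides; electronic energies in the gas phase are used throughout; the two levels differ in how the energy is computed, not in the structures: the geometries are those of B3LYP-D3(BJ)/def2-SVP. At B3LYP-D3(BJ)/def2-SVP this step's reaction energy is -15.2 kcal/mol; at B3LYP-D3(BJ)/def2-TZVP it is -13.9 kcal/mol; that is a shift of +1.3 kcal/mol. Within the class, over 188 counted steps, the median shift is +2.1 kcal/mol, with eight of ten between +1.2 kcal/mol and +3.2 kcal/mol; not among those counted, this step lies inside that span. On a further step of the class, the reaction energy at B3LYP-D3(BJ)/def2-TZVP is estimated as the one at B3LYP-D3(BJ)/def2-SVP plus 2.1 kcal/mol; 1.1 kcal/mol is the margin (how far that span reaches from its median); that margin is on the change of level alone; in this class the margin exceeds half of the median shift (1.1 kcal/mol against 2.1 kcal/mol): eight of ten counted steps shift the same way, by anything from +1.2 kcal/mol to +3.2 kcal/mol, so the rule gives the direction rather than the size. Worked on this step, -15.2 kcal/mol plus 2.1 kcal/mol makes -13.1 kcal/mol; the calculation at B3LYP-D3(BJ)/def2-TZVP has -13.9 kcal/mol; the difference, 0.8 kcal/mol, is inside the margin; without the median shift the two values lie 1.3 kcal/mol apart.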